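Begin with what the forecaster had in front of it: the structures, the bonds that change, the level, the medium and the question. It had no number from the calculation. You see the same drawing: `CC(=O)[C:5]1=[CH:7][CH:3]=[CH:1][S:2][C:9]1(C)C>>CC(=O)[C:5](/[CH:7]=[CH:3]\[CH:1]=[S:2])=[C:9](C)C`.

The step drawn here, read from left to right, is a six-electron ring opening of a 2H-thiopyran, in which the bond from sulfur to the saturated ring carbon breaks, to an open-chain thiocarbonyl compound with a cis middle double bond.

Read the structures with me. The reactant holds a ring of six atoms. Going round it, you meet C5, C7, C3, C1, S2 and C9. C9 carries two methyl groups, and C5 carries the acetyl group. S2-C9 breaks. S2-C1, C9-C5 and C7-C3 each rise to a double bond, while C5-C7 and C3-C1 each drop to a single bond.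

What did the forecaster make of this? It reasoned that the product would carry a weak thiocarbonyl pi system and, mistakenly, that the product would give up a cyclic conjugated array, which the ring lacks because C9 is saturated. On the forecaster's reasoning, the opening should be clearly uphill. The forecaster argued that an uphill step would have a late transition state resembling the product. The new double bonds should then be well developed, and the breaking bond should be stretched beyond a normal single bond. The forecaster reasoned that a large, polarizable sulfur would make a soft bond to C9 that would stretch readily. The forecaster judged that the methyl groups and the acetyl group would ease the opening, and that the uphill energy would push the barrier back up.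

Now turn to the calculation. How many saddle points lie on the way? The path runs in two stages through a single transition state, with no minimum between them. That transition state has a single imaginary frequency of 148i cm-1.

Take S2-C9. The optimised structures have an S2-C9 distance of 1.88 Å at the reactant end of the path and an S2-C9 distance of 2.78 Å at the transition state. The forecast of 2.32 Å for S2-C9 came out 0.46 Å too short.

One definition comes in here: by bond order is meant the Wiberg bond order in the IAO basis, by charge the IAO charge, at B3LYP-D3(BJ)/def2-SVP. For the bonds drawn double in the product, the calculation has S2-C1 with a bond order of 1.65 at the transition state, C9-C5 with a bond order of 1.45 and C7-C3 with a bond order of 1.56. For the two bonds drawn double in the reactant, it has C5-C7 with a bond order of 1.22 and C3-C1 with a bond order of 1.29. The breaking bond stands as S2-C9 with a bond order of 0.19. Put as progress, S2-C9 has covered 81% of the way to its product bond order. That brings you to the look of the transition state as a whole: the blind forecast that the transition state would be late holds: the transition state is late.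

What about the two atoms of the breaking bond? On the sulfur side, you find S2 with a charge of 0.19 e at the reactant end of the path and S2 with a charge of -0.06 e at the transition state. On the carbon side, you find C9 with a charge of 0.00 e at the reactant end of the path and C9 with a charge of 0.16 e at the transition state.

Now to the energies. Unless something else is named, barriers are counted from the reactant at its lowest located minimum and given in electronic energy, in the gas phase, at ωB97M-V/def2-TZVP//B3LYP-D3(BJ)/def2-SVP. The ring opening comes with a 21.8 kcal/mol reaction energy between the reactant and the product, each at its lowest located minimum, in electronic energy at ωB97M-V/def2-TZVP//B3LYP-D3(BJ)/def2-SVP in the gas phase.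

What does a surrounding continuum do to the climb? With the polar continuum, the barrier, counted from the reactant at its lowest located minimum, moves by 0.7 kcal/mol on the way from the gas phase into a conductor-like polarizable continuum model of acetonitrile, at B3LYP-D3(BJ)/def2-SVP, in electronic energy: the two values count as about the same. With the other continuum, the barrier, counted from the reactant at its lowest located minimum, moves by 0.3 kcal/mol on the way from the gas phase into a conductor-like polarizable continuum model of toluene, at B3LYP-D3(BJ)/def2-SVP, in electronic energy: the two values count as about the same.

And how high is the climb itself? The barrier in electronic energy above the reactant at its lowest located minimum in the gas phase, always with the saddle point and the minima on both sides as optimised at B3LYP-D3(BJ)/def2-SVP, comes to 23.4 kcal/mol at B3LYP-D3(BJ)/def2-SVP, 22.4 kcal/mol at B3LYP/6-31G(d), 22.9 kcal/mol at B3LYP-D3(BJ)/6-31G(d), 28.8 kcal/mol at M06-2X/6-31G(d) and 30.4 kcal/mol at ωB97M-V/def2-TZVP. The blind forecast of 27.0 kcal/mol for the barrier in electronic energy above the reactant at its lowest located minimum at ωB97M-V/def2-TZVP//B3LYP-D3(BJ)/def2-SVP in the gas phase came out 3.4 kcal/mol too low.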